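`C=C[N:1]=[N+:9]=[N-:4].Fc1ccccc1[C:2]#[CH:3]`

Two bonds have to be made here, N1-C2 and N4-C3, and you can read them straight off the reaction as drawn: `C=C[N:1]=[N+:9]=[N-:4].Fc1ccccc1[C:2]#[CH:3]>>C=C[n:1]1[n:9][n:4][cH:3][c:2]1-c1ccccc1F`. What has to be broken? Nothing is drawn as breaking outright. Look at what each partner brings, though. The azide is a chain of N1, N9 and N4, with the vinyl group on N1, a formal plus charge on N9 and a formal minus charge on N4. The alkyne has its triple bond between C2 and C3, with the fluorophenyl ring on C2 and a hydrogen on C3. Join the two ends and you have a five-membered ring of N1, N9, N4, C3 and C2. As drawn, from left to right, this step is a 1,3-dipolar cycloaddition of an azide to an alkyne.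

The saddle point and the minima on both sides were optimised at B3LYP-D3(BJ)/def2-SVP, and every other level you meet today is a single point on those structures. So you have two questions. How high is the barrier, and how far apart do the numbers lie from one level to another?

Before the numbers, the convention: unless something else is named, an energy here is an electronic energy at B3LYP-D3(BJ)/def2-SVP in the gas phase and a barrier is counted from the separated molecules. Start from the optimisation itself, where the calculation finds a barrier that comes to 13.3 kcal/mol above the separated molecules, in electronic energy at B3LYP-D3(BJ)/def2-SVP in the gas phase. Now keep the basis set of the optimisation, and the same structures carry a barrier that comes to 19.7 kcal/mol above the separated molecules, in electronic energy at B3LYP/def2-SVP//B3LYP-D3(BJ)/def2-SVP in the gas phase. What about a different functional and a different basis set? That calculation arrives at a barrier that comes to 22.8 kcal/mol above the separated molecules, in electronic energy at M06-2X/def2-TZVP//B3LYP-D3(BJ)/def2-SVP in the gas phase. Keep that basis set and take one more functional, and you read a barrier that comes to 21.9 kcal/mol above the separated molecules, in electronic energy at ωB97X-D/def2-TZVP//B3LYP-D3(BJ)/def2-SVP in the gas phase.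

And the far end of the step, the product against the two starting molecules? The optimisation's own level has a -70.6 kcal/mol reaction energy between the separate, relaxed molecules of the two sides, in electronic energy at B3LYP-D3(BJ)/def2-SVP in the gas phase. In the same order as before, you next have a -64.0 kcal/mol reaction energy between the separate, relaxed molecules of the two sides, in electronic energy at B3LYP/def2-SVP//B3LYP-D3(BJ)/def2-SVP in the gas phase. The third level brings a -67.7 kcal/mol reaction energy between the separate, relaxed molecules of the two sides, in electronic energy at M06-2X/def2-TZVP//B3LYP-D3(BJ)/def2-SVP in the gas phase. The fourth brings a -69.8 kcal/mol reaction energy between the separate, relaxed molecules of the two sides, in electronic energy at ωB97X-D/def2-TZVP//B3LYP-D3(BJ)/def2-SVP in the gas phase.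

Now write each barrier as a shift for this saddle point, keeping the same order. You begin with the level that shares its basis set with the optimisation: set against B3LYP-D3(BJ)/def2-SVP, B3LYP/def2-SVP//B3LYP-D3(BJ)/def2-SVP raises the barrier, counted from the separated molecules, by 6.4 kcal/mol; both barriers are in electronic energy in the gas phase. Next on your list, set against B3LYP-D3(BJ)/def2-SVP, M06-2X/def2-TZVP//B3LYP-D3(BJ)/def2-SVP raises the barrier, counted from the separated molecules, by 9.5 kcal/mol; both barriers are in electronic energy in the gas phase. And for the remaining level, set against B3LYP-D3(BJ)/def2-SVP, ωB97X-D/def2-TZVP//B3LYP-D3(BJ)/def2-SVP raises the barrier, counted from the separated molecules, by 8.6 kcal/mol; both barriers are in electronic energy in the gas phase.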